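`C[NH:2][C@@:3](N)(O)C[CH:8]=[CH2:7]`

Which bonds have to be made and broken among C3, C8, N2 and C7? You read them off this reaction: `C[NH:2][C@@:3](N)(O)C[CH:8]=[CH2:7]>>C[NH:2][CH2:7][C@@H:8]1C[C@:3]1(N)O`. The bonds that change in this step: a carbon-carbon bond forms, a carbon-nitrogen bond forms, a carbon-nitrogen bond breaks and a carbon-carbon double bond becomes a single bond; the members of its class, steps that start from one molecule, drawn from two public data sets and recomputed here, share this pattern. Of a structure only the changing bonds, and which of them have an atom in common, decide on membership; 10 non-hydrogen atoms is the largest member's size.

What is the reactant? It is one open-chain molecule built round C3, a carbon that carries a hydroxyl group, an amino group, a methylamino group through N2, and a methylene group. That methylene links C3 to C8, and C8 stands in a double bond to C7, the methylene end of the alkene. N2 bears a methyl group and one hydrogen; C8 bears one hydrogen.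

What has to happen at these atoms? C3-N2 breaks and N2-C7 forms: the methylamino nitrogen changes its carbon, from C3 to C7. C3-C8 forms, and C8-C7 drops to a single bond. At the saddle point the reacting atoms form a ring of four atoms.

And what is new in the product? You now have a cyclopropane ring of three carbons: C3, C8 and the methylene that linked them. C3 keeps its hydroxyl and amino groups beside its two ring bonds, and C7 is now a methylene group joined to N2.

Both barriers are electronic energies in the gas phase, counted from the minimum at the reactant end of the path, on geometries from B3LYP-D3(BJ)/def2-SVP. Between B3LYP/def2-SVP and B3LYP-D3(BJ)/def2-SVP this step's barrier moves by -1.3 kcal/mol: from 64.4 kcal/mol to 63.1 kcal/mol. Among the 182 steps of its class computed alike the median move is -0.7 kcal/mol; between -1.8 kcal/mol and +0.2 kcal/mol lie eight of ten: this step lies inside that span. The class's median move, -0.7 kcal/mol, is smaller than the allowance, so it is the allowance that counts; take the barrier at B3LYP/def2-SVP of a next step computed alike and add the median of its class; the barrier at B3LYP-D3(BJ)/def2-SVP should lie within 1.1 kcal/mol of that: of the steps counted, eight of ten or more bear that out. On this step itself the barrier at B3LYP/def2-SVP lies 1.3 kcal/mol from the one at B3LYP-D3(BJ)/def2-SVP; the median added brings it to 63.7 kcal/mol, 0.6 kcal/mol away: within the allowance. This step belongs to the 182 steps counted.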